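In `CC(C)(C)[CH:8]=[N+:7]=[N-:2].CC(=O)[C:1]#[CH:4]>>CC(=O)[C:1]1=[CH:4][C@@H:8](C(C)(C)C)[N:7]=[N:2]1`, two bonds have to be made, C8-C4 and N2-C1, and none has to be broken outright. The other changes are changes of bond order. C8-N7, a double bond in the diazo compound `CC(C)(C)[CH:8]=[N+:7]=[N-:2]`, drops to a single bond. C4-C1, the triple bond of the alkyne `C#CC(C)=O`, drops to a double bond. N7-N2 is drawn double on both sides of the arrow.

The diazo compound offers three atoms in a row, C8, N7 and N2, with a formal positive charge on the central N7 and a formal negative charge on the terminal N2. C8 carries a tert-butyl group and one hydrogen. The alkyne offers two atoms, C1 and C4: C1 carries the acetyl group and C4 carries one hydrogen. The new bonds join the ends of these two units, so the carbon with the acetyl group becomes bonded to nitrogen, and C4 becomes bonded to the carbon with the tert-butyl group.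

The product `CC(=O)[C:1]1=[CH:4][C@@H:8](C(C)(C)C)[N:7]=[N:2]1` is a five-membered ring of C1, C4, C8, N7 and N2. Its two double bonds are C4-C1 and N7-N2. C8 is the one saturated ring atom, and it is drawn as a stereocentre. Neither N7 nor N2 bears a formal charge in the product.

Both new bonds belong to the same step, and at its transition state the reacting atoms form a ring of five atoms. How high is that transition state, and how far does its height differ from one setting of the calculation to another?

Each number in a solvent rests on single points at the gas-phase geometries, in electronic energy at B3LYP-D3(BJ)/def2-SVP, and is set against the gas phase; the barrier is counted from the complex of the two partners; up to 0.5 kcal/mol counts as about the same. The calculation finds a barrier of 11.7 kcal/mol in the gas phase for the passage through this saddle point. Acetonitrile lowers the barrier by 3.0 kcal/mol in the conductor-like model and lowers it by 3.1 kcal/mol in SMD. The acetyl group on C1 keeps its carbon-oxygen double bond in the drawn product. Toluene lowers the barrier by 1.5 kcal/mol in the conductor-like model and lowers it by 1.8 kcal/mol in SMD. The tert-butyl group on C8 also stands intact in the drawn product. In the conductor-like model the barrier comes out 1.5 kcal/mol lower in acetonitrile than in toluene. By charge is meant the IAO charge. The labelled atoms are C8, N7 and N2 of the diazo unit and C1 and C4 of the alkyne; at them C8-C4 and N2-C1 form, C8-N7 drops to a single bond, C4-C1 drops to a double bond, and N7-N2 is drawn double on both sides. Signs aside, the labelled atoms bear 0.17 e less charge at the transition state than at the reactant end of the path. Of every 100 steps computed alike whose labelled atoms bear over 0.10 e less charge, signs aside, at the transition state, acetonitrile in the conductor-like model lowers the barrier in 31, leaves it about the same in 36 and raises it in 33: this step is one of the 31 with the lower barrier; in SMD acetonitrile lowers this step's barrier.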